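How close can a forecast made from the structures alone come to the barrier and the transition state of this step?

Let us start with what the forecaster had in front of it: the two structures, the bonds that change, the level of the calculation, the medium and the questions asked. It had no number from the calculation. Here is the step as drawn: `C[C:8](C)=[S+:1][O-:7].COC[C:4](C(=O)OC)=[CH2:6]>>COC[C@:4]1(C(=O)OC)[C:8](C)(C)[S:1][O:7][CH2:6]1`. As drawn, from left to right, this step is a 1,3-dipolar cycloaddition of a sulfine (a thiocarbonyl oxide) to an alkene. Partner A is `C[C:8](C)=[S+:1][O-:7]`, which bears S1, O7 and C8, and partner B is `[CH2:6]=[C:4](COC)C(=O)OC`, which bears C4 and C6.

Take a moment to read the labels. In partner A, the chain runs from C8 through S1 to O7. C8 is double-bonded to S1 and bears two methyl groups, S1 carries the formal positive charge, and O7 carries the formal negative charge. In partner B, C4 and C6 are joined by the double bond. C6 is a methylene end, while C4 bears the ester group and the methoxymethyl group. Two bonds form, C8-C4 and O7-C6, and they close a five-membered ring of C4, C8, S1, O7 and C6. C4-C6 drops to a single bond, and C8-S1 drops to a single bond. In the product, C4 and C8 are both quaternary carbons.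

Now follow the forecaster's reasoning. The forecaster reasoned that C8 and C4 would make a costly contact, since both would become quaternary. It expected C8-C4 to be the longer and less developed bond at the transition state. The forecaster reasoned that the ester group would pull electron density out of the alkene and make C6 the more electrophilic site for the negatively polarized oxygen. O7-C6 should then be the shorter and more advanced bond. The forecaster expected the barrier to be pushed up by the contact between the two quaternary carbons and by the entropy cost of locking the partners together. The transition state should be central: the forecaster pictured the ring partly formed and neither new bond close to its final length.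

Keep those expectations in mind, and let us take the calculation one item at a time. What follows is free energy (harmonic, 1 atm) at ωB97M-V/def2-TZVP on geometries from B3LYP-D3(BJ)/def2-SVP in the gas phase wherever nothing else is named, with each barrier counted from the complex of the two partners. Along the reaction coordinate, the path runs in one stage. Next comes the energy of getting the partners into place: the 15.9 kcal/mol of electronic energy to distort partner A, the 13.2 kcal/mol of electronic energy to distort partner B and the electronic interaction energy of -21.6 kcal/mol between them add up to the barrier of 7.5 kcal/mol in electronic energy above the separated molecules at B3LYP-D3(BJ)/def2-SVP in the gas phase. Over the whole step, the calculation reports a reaction energy of -9.9 kcal/mol in free energy (harmonic, 1 atm) between the minima at the two ends of the path at ωB97M-V/def2-TZVP//B3LYP-D3(BJ)/def2-SVP in the gas phase. For the climb itself, it gives a 30.7 kcal/mol barrier in free energy (harmonic, 1 atm) above the complex of the two partners at ωB97M-V/def2-TZVP//B3LYP-D3(BJ)/def2-SVP in the gas phase. The blind forecast of 26.0 kcal/mol for the barrier in free energy (harmonic, 1 atm) above the complex of the two partners at ωB97M-V/def2-TZVP//B3LYP-D3(BJ)/def2-SVP in the gas phase lies 4.7 kcal/mol under the calculated value.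

Now for the geometry, and here it helps to have the yardstick in hand. The finished ring has C8-C4 at 1.59 Å at the product end of the path and O7-C6 at 1.42 Å. Return to the saddle point and take one bond at a time. The optimised structure has C8-C4 at 2.61 Å at the transition state. The forecast of 2.45 Å for C8-C4 is 0.16 Å shorter than the calculated value. Its partner in the ring closure stands at O7-C6 at 1.81 Å. The forecast of 2.05 Å for O7-C6 is 0.24 Å longer than the calculated value.

Lengths are one measure, and the electrons give another. By bond order is meant the Wiberg bond order in the IAO basis, by charge the IAO charge, at B3LYP-D3(BJ)/def2-SVP. The two new bonds show a C8-C4 bond order of 0.24 at the transition state and an O7-C6 bond order of 0.54. The bonds of the two partners show a C8-S1 bond order of 1.33, a C4-C6 bond order of 1.33 and an S1-O7 bond order of 1.05. On the frontier orbitals, the gap from the HOMO of partner A to the LUMO of partner B at B3LYP-D3(BJ)/def2-SVP, 5.2 eV, and the gap from the HOMO of partner B to the LUMO of partner A at B3LYP-D3(BJ)/def2-SVP, 5.3 eV, are about the same. In the charge count, partner A has given up 0.07 e of charge at the transition state, and partner B has taken up 0.07 e of charge at the transition state.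

One question remains: where does this saddle point stand on the way from the partners to the ring? C8-C4 has covered 26% of the way to its product bond order at the transition state, and O7-C6 has covered 55% of the way to its product bond order. On average the two forming bonds stand at 40% of their change in bond order. The blind forecast that the transition state would be central holds: this is a central transition state.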